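Which bonds are made and which are lost in `CC[C:5]#[N+:7][CH2-:1].CCC[C:9](C)=[CH2:6]>>CCC[C@@:9]1(C)[C:5](CC)=[N:7][CH2:1][CH2:6]1`, and how far does the barrier of this step depend on the way it is calculated?

The step drawn here, read from left to right, is a 1,3-dipolar cycloaddition of a nitrile ylide to an alkene.

Two bonds have to be made, C5-C9 and C1-C6, and no drawn bond breaks outright. In the alkene, C9-C6 drops to a single bond. In the ylide, the triple bond between carbon and nitrogen becomes a double bond.

Now the partners, one at a time. In the nitrile ylide, C5 carries an ethyl group, N7 bears a formal positive charge, and C1 is a methylene end with a formal negative charge. In the alkene, C6 is the unsubstituted methylene end, and C9 carries a methyl group and a propyl group.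

What is new in the product is a five-membered ring made of C9, C5, N7, C1 and C6, with both formal charges gone. C9 is now a stereocentre bearing four carbon substituents, and C1 and C6 are neighbouring ring methylene groups.

Barriers from the separated molecules, in electronic energy, in the gas phase, on geometries optimised at B3LYP-D3(BJ)/def2-SVP.

This step's barrier reads 12.6 kcal/mol at B3LYP/def2-SVP and 5.7 kcal/mol at B3LYP-D3(BJ)/def2-SVP, a move by -6.9 kcal/mol.

In its class the 250 steps computed alike have a median move of -7.2 kcal/mol; eight of ten moves range from -8.7 kcal/mol to -6.1 kcal/mol: this step lies inside that span.

The B3LYP-D3(BJ)/def2-SVP barrier of a next step computed alike is estimated from its B3LYP/def2-SVP barrier by adding the class's median, and 1.5 kcal/mol is the allowance: it held in eight of ten or more of these steps.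

Taken as it is, this step's barrier at B3LYP/def2-SVP misses the one at B3LYP-D3(BJ)/def2-SVP by 6.9 kcal/mol; adding the median gives 5.4 kcal/mol and leaves 0.3 kcal/mol: within the allowance.

None of the 250 steps counted is this step.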